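`COC(=O)[N-:1][N+:8](C)=[CH2:4].Fc1ccc([C:2]#[CH:7])cc1>>COC(=O)[N:1]1[N:8](C)[CH2:4][C:2](c2ccc(F)cc2)=[CH:7]1`

`COC(=O)[N-:1][N+:8](C)=[CH2:4].COC[C:2]#[CH:7]>>COC[C:2]1=[CH:7][N:1](C(=O)OC)[N:8](C)[CH2:4]1`

Taken from left to right as drawn, each of the two reactions is a 1,3-dipolar cycloaddition of an azomethine imine to an alkyne.

Both reactions start from the same azomethine imine: N1 carries the methoxycarbonyl group and a formal negative charge, while N8 carries a methyl group and a formal positive charge and is double-bonded to the methylene carbon C4. Its partner in each case is a terminal alkyne, with C7 as the end carbon holding hydrogen and C2 as the inner carbon. In the 4-fluorophenyl member, that alkyne has a 4-fluorophenyl group on C2; in the methoxymethyl member, it has a methoxymethyl group there.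

The right-hand side of each reaction is a single molecule, a five-membered ring with two nitrogen atoms next to each other and three carbon atoms. It has two bonds that the left-hand side lacks: C4-C2 and N1-C7. C4-N8 drops to a single bond and C2-C7 drops to a double bond. The formal charges on N1 and N8 are gone.

The one group that changes from member to member is the group on C2. On both sides it sits directly on an atom whose bonds change: on the left an alkyne carbon, on the right the ring carbon joined to C4 and double-bonded to C7. In the 4-fluorophenyl member, the atom attached to C2 is a benzene ring carbon, with fluorine at the ring position opposite. In the methoxymethyl member, it is a methylene carbon, with the oxygen next along the chain.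

Neither the kind of energy nor the medium changes: each number is an electronic reaction energy in the gas phase; which member has the lower, that is the more negative, reaction energy is said only for differences above 1.0 kcal/mol; either member's reaction energy is a difference between the separate, relaxed molecules of the two sides: right-hand side less left-hand side; structures are not part of the comparison: reactants and products are those optimised at B3LYP-D3(BJ)/def2-SVP for both levels.

At B3LYP-D3(BJ)/def2-SVP the reaction energy of the 4-fluorophenyl member is -69.4 kcal/mol and that of the methoxymethyl member -70.8 kcal/mol: the methoxymethyl member is lower in reaction energy by 1.4 kcal/mol.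

The 4-fluorophenyl member has a reaction energy of -67.2 kcal/mol at ωB97M-V/def2-TZVP, the methoxymethyl member one of -69.0 kcal/mol: the methoxymethyl member is lower in reaction energy by 1.8 kcal/mol.

The difference, the methoxymethyl member's reaction energy less the 4-fluorophenyl member's, is itself a reaction energy: that of a formal exchange, the methoxymethyl member's reaction run forwards and the 4-fluorophenyl member's run backwards.

Putting ωB97M-V/def2-TZVP in place of B3LYP-D3(BJ)/def2-SVP shifts the 4-fluorophenyl member's reaction energy by +2.2 kcal/mol and the methoxymethyl member's by +1.8 kcal/mol; the difference was -1.4 kcal/mol and becomes -1.8 kcal/mol: a change of 0.4 kcal/mol.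

For 263 counted pairs from 257 reactions of the class, this change of level shifts a reaction energy by 1.8 kcal/mol and the difference within a pair by 0.5 kcal/mol, median sizes; in eight pairs out of ten the difference changes by at most 0.9 kcal/mol; of 197 pairs with a lower member at B3LYP-D3(BJ)/def2-SVP, that member is still the lower at ωB97M-V/def2-TZVP in 190, the other one in none, and the call is too close in 7; this pair was itself counted for the class.

For a pair of the class that was not counted, carry the difference at B3LYP-D3(BJ)/def2-SVP over unchanged; eight times out of ten the difference at ωB97M-V/def2-TZVP lies within 0.9 kcal/mol of that; the ranking is kept in 190 of 197 ranked pairs; one reaction energy alone shifts by 1.8 kcal/mol in the median, at least double the 0.5 kcal/mol of a difference; agreement between the two settings is counted; the accuracy of either level is a separate matter.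

This pair: a change of 0.4 kcal/mol in the difference, within the 0.9 kcal/mol that covers eight pairs in ten; at B3LYP-D3(BJ)/def2-SVP as at ωB97M-V/def2-TZVP, the lower reaction energy belongs to the methoxymethyl member.

How often such an estimate holds was counted on some computed cases of the class; for further cases it may hold less often.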